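What could the forecaster see? It saw the structures, the bonds that change, the level, the medium and the question asked. It saw no number of the calculation. I write down the reaction as drawn: `C[C:3](=[O:9])[OH:8].C[CH:1](C)[C:2](=O)O>>C[CH2:1]C.C[C:3]([O:9][C:2](=O)O)=[O:8]`. Partner A is `C[C:3](=[O:9])[OH:8]`, which bears C3, H8, O8 and O9, and partner B is `C[CH:1](C)[C:2](=O)O`, which bears C1 and C2.

I read the structures. H8 sits on O8 in partner A. C1 carries two methyl groups and C2, and C2 is a carboxyl carbon. C1-H8 forms and C2-O9 forms. O8-H8 breaks and C1-C2 breaks. C3-O8 rises to a double bond and C3-O9 drops to a single bond. The reacting atoms form a ring of six atoms: C1, C2, O9, C3, O8 and H8.

Now the forecaster's reasoning. The forecaster reasoned that a carbon-carbon sigma bond would have to break while a proton landed on a carbon with no acidic character. The forecaster judged that the carboxyl group and O9 might offer some help. It concluded that this help would leave the cost of the coupled transfer and cleavage in place. The forecaster concluded that the barrier would be of the order found for thermal fragmentations of unactivated alkanoic acids. It expected C1-C2 to be well stretched and still short of severed at the transition state. It expected C2-O9 to be still long, since C2 would only be beginning to pyramidalise toward O9. The forecaster reasoned that a carbon-hydrogen bond and an acyl-oxygen bond would replace a carbon-carbon bond and an oxygen-hydrogen bond, so the exchange should be neither strongly downhill nor strongly uphill. It therefore expected a central transition state.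

I turn to the calculation now, and what follows is electronic energy at ωB97M-V/def2-TZVP on geometries from B3LYP-D3(BJ)/def2-SVP in the gas phase wherever nothing else is named, with each barrier counted from the separated molecules. I begin with the two ends of the exchange, which stand apart by a 10.1 kcal/mol reaction energy in electronic energy between the separate, relaxed molecules of the two sides at ωB97M-V/def2-TZVP//B3LYP-D3(BJ)/def2-SVP in the gas phase.

Next I ask what the change of shape costs each partner. The electronic distortion energy of partner B at B3LYP-D3(BJ)/def2-SVP in the gas phase, 63.3 kcal/mol, is larger than that of partner A, 36.1 kcal/mol. The 36.1 kcal/mol of electronic energy to distort partner A, the 63.3 kcal/mol of electronic energy to distort partner B and the electronic interaction energy of -30.8 kcal/mol between them add up to the barrier of 68.6 kcal/mol in electronic energy above the separated molecules at B3LYP-D3(BJ)/def2-SVP in the gas phase. The height that I carry forward is a barrier in electronic energy above the separated molecules at ωB97M-V/def2-TZVP//B3LYP-D3(BJ)/def2-SVP in the gas phase that comes to 75.0 kcal/mol. The blind forecast of 62.0 kcal/mol for the barrier in electronic energy above the separated molecules at ωB97M-V/def2-TZVP//B3LYP-D3(BJ)/def2-SVP in the gas phase was 13.0 kcal/mol too low.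

I go to the geometry, bond by bond. The carbon-carbon bond that breaks comes in with C1-C2 at 1.51 Å at the reactant end of the path and reaches C1-C2 at 2.03 Å at the transition state. The forecast of 2.10 Å for C1-C2 was 0.07 Å too long, which counts as a hit. The new carbon-oxygen bond ends with C2-O9 at 1.38 Å at the product end of the path, and the saddle point has C2-O9 at 1.64 Å at the transition state. The forecast of 1.90 Å for C2-O9 was 0.26 Å too long. For H8 the optimised structure has O8-H8 at 1.27 Å and C1-H8 at 1.38 Å.

How far has each bond come? By bond order is meant the Wiberg bond order in the IAO basis, by charge the IAO charge, at B3LYP-D3(BJ)/def2-SVP. Charge comes first: partner A has given up 0.12 e of charge at the transition state, and partner B has taken up 0.12 e of charge at the transition state. Now the bonds to carbon. The bond order of C2-O9 at the transition state, 0.57, is larger than that of C1-H8, 0.37. C1-H8 has covered 39% of the way to its product bond order at the transition state, and C2-O9 has covered 61% of the way to its product bond order. The two bonds that break are next: C1-C2 and O8-H8 are about equally far along at the transition state. The four forming and breaking bonds have made 51% of their change in bond order on average at the transition state. The calculation also has a synchronicity of 0.92 at the transition state, and along the path the bonds change in one stage. The blind forecast that the transition state would be central holds: this is a central transition state.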